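Seeing `C[N+:6](=[CH2:8])[CH2-:4].COC(=O)C[C:3]#[CH:9]>>COC(=O)C[C:3]1=[CH:9][CH2:8][N:6](C)[CH2:4]1`, the forecaster reasoned that a dipole with bare carbon ends should be very reactive. The step drawn here, read from left to right, is a 1,3-dipolar cycloaddition of an azomethine ylide to an alkyne. Partner A is `[CH2:8]=[N+:6]([CH2-:4])C`, which bears C4, N6 and C8, and partner B is `[CH:9]#[C:3]CC(=O)OC`, which bears C3 and C9. Partner A carries a methyl group on N6, and its carbon ends C4 and C8 bear no substituent. In partner B the terminal carbon C9 bears one hydrogen, while C3 is joined to a methylene that carries the ester group. Two bonds form, C8-C9 and C4-C3, and they close a five-membered ring in the product, with N6 between C4 and C8 and a double bond left between C3 and C9, while the C8-N6 double bond drops to a single bond.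

The forecaster pictured an early transition state for this dipole, with long forming bonds. It reasoned that the ester group should act on C3 only weakly, since a methylene insulated it from that carbon. It inferred that any imbalance between the new bonds would have to come from the alkyne end, since C4 and C8 were alike. It expected C8-C9 to be somewhat more advanced than C4-C3, since C9 should carry the larger orbital coefficient and C3 should be the harder end to reach. The forecaster concluded that both distances should be those of an early saddle point. For the barrier the forecaster reasoned that the entropy loss would be paid mainly in forming the complex. It expected the remaining cost to come from the electronic barrier plus a vibrational term.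

The ring of the product holds C8-C9 measuring 1.50 Å at the product end of the path and C4-C3 measuring 1.51 Å. The optimised transition state has C8-C9 measuring 2.51 Å at the transition state. The forecast of 2.26 Å for C8-C9 turned out 0.25 Å too short. At the other new bond the same structure shows C4-C3 measuring 2.53 Å. The forecast of 2.38 Å for C4-C3 turned out 0.15 Å too short, which counts as a hit. Side by side, C8-C9 at the transition state, 2.51 Å, and C4-C3, 2.53 Å, are about the same.

How far have the two bonds come? By bond order is meant the Wiberg bond order in the IAO basis, by charge the IAO charge, at B3LYP-D3(BJ)/def2-SVP. The bond order of C8-C9 at the transition state, 0.20, and that of C4-C3, 0.19, are about the same. C8-C9 stands at 18% of its change in bond order at the transition state, and C4-C3 stands at 17% of its change in bond order. The two forming bonds have made 17% of their change in bond order on average, and C8-C9 and C4-C3 are about equally far along at the transition state. The blind forecast that the transition state would be early holds: this is an early transition state. The path runs in one stage, and along the path C8-C9 and C4-C3 change together. The step shows a synchronicity of 0.98 at the transition state. Within the framework already present, the transition state has a bond order of 1.37 for C8-N6 at the transition state, a bond order of 1.35 for N6-C4 and a bond order of 2.66 for C9-C3. Between the partners, partner A has given up 0.13 e of charge at the transition state, and partner B has taken up 0.13 e of charge at the transition state.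

The energies come next, and here the level is ωB97M-V/def2-TZVP//B3LYP-D3(BJ)/def2-SVP in the gas phase, energies are told in free energy (low modes after Grimme, 1 atm) and a barrier is measured from the complex of the two partners, save where something else is named. On the cost of reshaping each partner, the electronic distortion energy of partner B at B3LYP-D3(BJ)/def2-SVP in the gas phase, 5.9 kcal/mol, is larger than that of partner A, 4.1 kcal/mol. Against that cost stands an electronic interaction energy of -15.6 kcal/mol between the two distorted partners at the transition state at B3LYP-D3(BJ)/def2-SVP in the gas phase. Over the whole step the calculation arrives at a reaction energy of -76.3 kcal/mol at ωB97M-V/def2-TZVP//B3LYP-D3(BJ)/def2-SVP in the gas phase, in free energy (low modes after Grimme, 1 atm), between the minima at the two ends of the path. For the climb to the transition state, one set of structures, the saddle point and the minima on both sides as optimised at B3LYP-D3(BJ)/def2-SVP, gives a barrier in free energy (low modes after Grimme, 1 atm) above the complex of the two partners in the gas phase of 4.7 kcal/mol at B3LYP-D3(BJ)/def2-SVP, 4.0 kcal/mol at B3LYP-D3(BJ)/6-31G(d), 3.9 kcal/mol at PBE0-D3(BJ)/def2-TZVP, 5.7 kcal/mol at ωB97X-D/def2-SVP and 5.6 kcal/mol at ωB97M-V/def2-TZVP. The blind forecast of 10.0 kcal/mol for the barrier in free energy (low modes after Grimme, 1 atm) above the complex of the two partners at ωB97M-V/def2-TZVP//B3LYP-D3(BJ)/def2-SVP in the gas phase turned out 4.4 kcal/mol too high.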